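`CC(=O)c1ccc([C:4]2=[CH:2][O:3][C:7]2(C)C)cc1>>CC(=O)c1ccc([C:4]([CH:2]=[O:3])=[C:7](C)C)cc1`
`CCC(=O)[C:4]1=[CH:2][O:3][C:7]1(C)C>>CCC(=O)[C:4]([CH:2]=[O:3])=[C:7](C)C`

As drawn, from left to right, either reaction is a four-electron ring opening of a 2H-oxete.

The single change between the two structures is the group on C4: a 4-acetylphenyl group in the 4-acetylphenyl member, a propanoyl group in the propanoyl member. In the 4-acetylphenyl member, a benzene ring is bonded to C4 through one ring carbon and carries an acetyl group at the para position. In the propanoyl member, the ketone carbonyl carbon of the group is bonded directly to C4. The rest of the two reactants is the same. Each reactant contains a four-membered ring of three carbons and one oxygen. Going round that ring, C2 bears one hydrogen and is bonded to O3; O3 is bonded to C7, which bears two methyl groups; C7 is bonded to C4; and C4 is joined to C2 by a double bond. In both reactions O3-C7 breaks, and the ring opens. C2-C4 drops to a single bond, while O3-C2 and C4-C7 each rise to a double bond. The varied group therefore stands on a reacting atom: C4 belongs to both C2-C4 and C4-C7, and it is one bond away from C7, an end of the breaking bond. Each product is an open-chain aldehyde with C2 as its aldehyde carbon. Its C4 carries the aldehyde group and the varied group, whose ketone is unchanged, and its C7 carries the two methyl groups.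

A gap is called only where it is larger than 1.0 kcal/mol; the energies at both levels rest on the geometries optimised at B3LYP-D3(BJ)/def2-SVP; the two barriers have the same kind of zero: the reactant at its lowest located minimum; the barriers are given in electronic energy, in the gas phase. For the 4-acetylphenyl member the barrier at B3LYP-D3(BJ)/def2-SVP is 23.9 kcal/mol, for the propanoyl member it is 19.7 kcal/mol, a gap of 4.2 kcal/mol with the propanoyl member as the lower. At ωB97M-V/def2-TZVP the calculation gives 27.8 kcal/mol for the 4-acetylphenyl member and 23.5 kcal/mol for the propanoyl member: the propanoyl member has the lower barrier, by 4.3 kcal/mol. With the change of level the 4-acetylphenyl member's barrier moves by +3.9 kcal/mol and the propanoyl member's by +3.8 kcal/mol; the gap between the two, counted as the propanoyl member's barrier less the 4-acetylphenyl member's, changes from -4.2 kcal/mol to -4.3 kcal/mol, by 0.1 kcal/mol. Over 368 counted pairs, made of 264 reactions of this class, the median size of a barrier's move is 3.5 kcal/mol, that of a gap's move 0.3 kcal/mol; 1.5 kcal/mol or less is the move of eight gaps in ten; the order that is called at B3LYP-D3(BJ)/def2-SVP, in 296 pairs, stands at ωB97M-V/def2-TZVP in 279, is turned round in none and is too close to call in 17; this pair is one of those counted. As for a further pair of this class, the gap at ωB97M-V/def2-TZVP is usually found within 1.5 kcal/mol of the gap at B3LYP-D3(BJ)/def2-SVP; against a gap's 0.3 kcal/mol, a barrier's own median move is 3.5 kcal/mol: twice as much or more; none of these numbers says how accurate either level is. Here the gap moves by 0.1 kcal/mol, which is within the allowance of 1.5 kcal/mol; and the order stands: the lower barrier is the propanoyl member's at B3LYP-D3(BJ)/def2-SVP and at ωB97M-V/def2-TZVP.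

How often such an estimate holds was counted on some computed cases of the class; for further cases it may hold less often.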